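Which bonds have to be made and broken, and between which labelled atoms, in `CC(=O)OC[C:9]#[N+:8][N-:7][CH:2]=[CH2:6]>>CC(=O)OC[C:9]1=[N:8][N:7]=[CH:2][CH2:6]1`?

As drawn, from left to right, this step is a 1,5-electrocyclisation of an N-vinyl nitrile imine.

The bond to be made is C9-C6, and on the product side no link between two atoms is gone. Take the reactant with that in mind. It is an open chain in which C9 carries a triple bond to N8. N8 bears a formal positive charge, and its neighbour N7 bears a formal negative charge. N7 carries the vinyl group, made up of C2 and C6. C2 has one hydrogen, and C6 is the methylene end of that group. C9 carries an acetoxymethyl group, whose methylene joins C9 to the oxygen of an acetate ester. The product is a ring of five atoms with an acetoxymethyl group on a ring carbon, and it carries no formal charges. Along the new framework, C9-N8 drops to a double bond, N7-C2 rises to a double bond and C2-C6 drops to a single bond. C6 is now a ring methylene bonded to C2 and C9.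

The comparison is of electronic energies in the gas phase; by reaction energy is meant the difference between the reactant and the product, each at its lowest located minimum; one set of geometries, optimised at B3LYP-D3(BJ)/def2-SVP, serves both levels. From M06-2X/def2-TZVP to ωB97M-V/def2-TZVP this step's reaction energy goes from -44.9 kcal/mol to -49.5 kcal/mol: the reaction energy shifts by -4.6 kcal/mol. Among the 133 steps counted for this class, the shift has a median of -5.8 kcal/mol, eight of ten from -6.5 kcal/mol to -5.1 kcal/mol; this step, one of those counted, lies over that span. For a further step in this class, the estimate of the reaction energy at ωB97M-V/def2-TZVP is the value at M06-2X/def2-TZVP less 5.8 kcal/mol; the margin is 0.7 kcal/mol, that span's farthest reach from its median; what the margin covers is the shift's spread among the counted steps, not the error of either level. Applied to this step, the rule turns -44.9 kcal/mol into -50.7 kcal/mol (less 5.8 kcal/mol), where ωB97M-V/def2-TZVP gives -49.5 kcal/mol, 1.2 kcal/mol away, outside the margin.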